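`C[N-:6][N+:4]#[C:9]C(F)(F)F.CC(C)C[C:3]#[CH:5]`

Two bonds to make, C9-C5 and N6-C3, and none to break outright: `C[N-:6][N+:4]#[C:9]C(F)(F)F.CC(C)C[C:3]#[CH:5]>>CC(C)C[c:3]1[n:6](C)[n:4][c:9](C(F)(F)F)[cH:5]1`.

The step drawn here, read from left to right, is a 1,3-dipolar cycloaddition of a nitrile imine to an alkyne.

The nitrile imine is a chain of three atoms, N6, N4 and C9. N6 carries a methyl group and the formal negative charge. N4 is the central atom, with the formal positive charge, singly bonded to N6 and triply bonded to C9. C9 carries a trifluoromethyl group. The alkyne is terminal: C5 is the end carbon and carries one hydrogen, and C3 carries an isobutyl group through its methylene end. The new bonds join C9 to the hydrogen-bearing alkyne carbon and N6 to the isobutyl-bearing one. The product is a neutral pyrazole, a five-membered ring of C3, N6, N4, C9 and C5, with no formal charge on any atom. Drawn with localised bonds, the product has C9-N4 and C5-C3 as double bonds, and each of these is a triple bond in its reactant.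

The barriers told here are electronic energies, all at B3LYP-D3(BJ)/def2-SVP; as its zero a barrier has the separated molecules; no structure was relaxed in a solvent model: each such model acts on the gas-phase geometries as they are. From the gas phase to a conductor-like polarizable continuum model of acetonitrile this step's barrier goes from 3.5 kcal/mol to 5.8 kcal/mol, a shift of +2.3 kcal/mol with the change of medium. Across the 341 steps counted in this class, eight of ten shifts lie from +1.3 kcal/mol to +3.1 kcal/mol, around a median of +2.1 kcal/mol; this step belongs to those counted and lies within that span. For a further step that belongs to this class, its barrier in the gas phase plus 2.1 kcal/mol stands for the one in the conductor-like model of acetonitrile, plus or minus 1.0 kcal/mol, the span's greatest distance from the median; the margin is on the shift alone, not on how true the continuum model is. With this step's own numbers the rule reads 3.5 kcal/mol plus 2.1 kcal/mol, or 5.6 kcal/mol; computed in the conductor-like model of acetonitrile, the barrier is 5.8 kcal/mol, and that leaves 0.2 kcal/mol, inside the margin; had nothing been added, 2.3 kcal/mol would lie between the two.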